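`[CH2:9]=[N+:5]=[N-:8].c1coc([C:4]#[CH:6])n1>>c1coc([C:4]2=[CH:6][N:8]=[N:5][CH2:9]2)n1`

`[CH2:9]=[N+:5]=[N-:8].CC(=O)c1ccc([C:4]#[CH:6])cc1>>CC(=O)c1ccc([C:4]2=[CH:6][N:8]=[N:5][CH2:9]2)cc1`

Read from left to right, both reactions drawn here are of one class: each is a 1,3-dipolar cycloaddition of a diazo compound to an alkyne.

In both members the diazo compound is diazomethane, the same three-atom chain: the methylene carbon C9, the central nitrogen N5 with the positive formal charge, and the terminal nitrogen N8 with the negative one. In both, the other molecule is a terminal alkyne, in which C6 carries a hydrogen and C4 carries the substituent. Two bonds form, C9-C4 and N8-C6, and no bond is drawn as breaking. C9-N5 drops to a single bond, and C4-C6 goes from a triple to a double bond. The one group that is changed sits on C4, an atom that gains a bond. In the oxazol-2-yl member, C4 is joined to the oxazole carbon that stands between the ring oxygen and the ring nitrogen. In the 4-acetylphenyl member, C4 is joined to a benzene ring that carries an acetyl group para to that link. Each product is a five-membered ring of C4, C6, N8, N5 and C9, with one double bond between C4 and C6, another between N5 and N8, and C9 as its methylene carbon.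

Both kinds of energy are computed on one set of geometries, optimised at B3LYP-D3(BJ)/def2-SVP, with the harmonic frequencies from there; every barrier below is computed at B3LYP-D3(BJ)/def2-SVP in the gas phase; a gap is called only where it is larger than 1.0 kcal/mol; the two barriers have the same kind of zero: the separated molecules; to get the zero-point-corrected energy, the harmonic vibrations' zero-point energy is added to the electronic energy.

The oxazol-2-yl member comes to a barrier of 8.0 kcal/mol in electronic energy, the 4-acetylphenyl member to one of 14.2 kcal/mol; the gap is 6.2 kcal/mol, and the lower barrier is the oxazol-2-yl member's.

The barriers in the zero-point-corrected energy are 9.5 kcal/mol for the oxazol-2-yl member and 15.5 kcal/mol for the 4-acetylphenyl member: the two lie 6.0 kcal/mol apart, and the oxazol-2-yl member has the lower barrier.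

The oxazol-2-yl member's barrier moves by +1.5 kcal/mol from electronic energy to the zero-point-corrected energy, the 4-acetylphenyl member's by +1.3 kcal/mol; taken as the 4-acetylphenyl member's barrier less the oxazol-2-yl member's, the gap is +6.2 kcal/mol in electronic energy and +6.0 kcal/mol in the zero-point-corrected energy, a move of 0.2 kcal/mol.

Taking the counted pairs of the class together, 327 pairs of 313 reactions, barriers move by 1.1 kcal/mol in the median, gaps by 0.2 kcal/mol, each taken without its sign; in eight of ten pairs the gap moves by 0.3 kcal/mol at most; where the gap is called in electronic energy, in 226 pairs, the order holds in the zero-point-corrected energy in 219, turns in none and is too close to call in 7; this pair is among those counted.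

Where a further pair of the class comes in, the gap in electronic energy carries over to the zero-point-corrected energy as it is, within 0.3 kcal/mol in eight cases of ten; the barriers themselves move at least twice as far: 1.1 kcal/mol in the median against 0.2 kcal/mol; what is counted is what the change of the kind of energy does to a pair's gap, not the error of the harmonic treatment.

With 0.2 kcal/mol, the move of this pair's gap lies within the allowance of 0.3 kcal/mol; the oxazol-2-yl member has the lower barrier in electronic energy and in the zero-point-corrected energy alike: the order holds.

How often such an estimate holds was counted on some computed cases of the class; for further cases it may hold less often.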